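Which bonds are made and which are broken is read from the two sides of the reaction, `[CH3:3][CH3:2].[H]/N=C(C)\[C:8](C)=[N:7]\[H]>>[CH2:3]=[CH2:2].[H]/N=C(/C)[CH:8](C)[NH2:7]`. The steps classed with this one are steps that start from two molecules, taken from a public data set and computed anew; they share one pattern of bonds with it: a carbon-hydrogen bond forms, a hydrogen-nitrogen bond forms, two carbon-hydrogen bonds break, a carbon-carbon single bond becomes a double bond and a carbon-nitrogen double bond becomes a single bond. Of a structure only the changing bonds, and which of them have an atom in common, decide on membership; 9 non-hydrogen atoms is the largest member's size. One reactant is ethane, with C2 and C3 joined by a single bond and three hydrogen atoms on each carbon; H2 stands on C2 and H3 on C3. The other reactant is a neutral diimine: two imine carbons bonded to each other, each bearing a methyl group and a double bond to a nitrogen that carries one hydrogen atom. One of these two imine units reacts, the one made of C8 and N7. C8 bears no hydrogen; its substituents are a methyl group and the neighbouring imine carbon. H3 leaves C3 for C8: C3-H3 breaks and C8-H3 forms. H2 leaves C2 for N7: C2-H2 breaks and N7-H2 forms. C2-C3 rises to a double bond, and C8-N7 drops to a single bond. At the saddle point the reacting atoms form a ring of six atoms, in the sequence C8, H3, C3, C2, H2, N7. Ethene is one product. In the other product, C8 bears the former H3, its methyl group, the neighbouring imine carbon and the amino nitrogen N7, which now carries two hydrogen atoms, the former H2 among them. Counted from the separated molecules: electronic energies, gas phase, geometries from B3LYP-D3(BJ)/def2-SVP throughout. -6.4 kcal/mol: by so much this step's barrier moves from B3LYP/def2-SVP, 49.6 kcal/mol, to B3LYP-D3(BJ)/def2-SVP, 43.2 kcal/mol. The class's own record, 54 steps computed alike: a median move of -5.8 kcal/mol, eight of ten from -6.6 kcal/mol to -4.8 kcal/mol: this step lies inside that span. What carries over to a next step computed alike is the barrier at B3LYP/def2-SVP plus the class's median, with an allowance of 1.0 kcal/mol, as an estimate of the barrier at B3LYP-D3(BJ)/def2-SVP: of the steps counted, eight of ten or more bear that out. Taken as it is, this step's barrier at B3LYP/def2-SVP misses the one at B3LYP-D3(BJ)/def2-SVP by 6.4 kcal/mol; once the median is added the distance is 0.6 kcal/mol (the sum: 43.8 kcal/mol): within the allowance. This step belongs to the 54 steps counted.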